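Groups on the reacting atoms of `Fc1cccc([C@:1]23O[C@H:2]([CH:4]=[CH:6]2)[C:3](C(F)(F)F)=[C:9]3C(F)(F)F)c1>>Fc1cccc(-[c:1]2o[cH:2][c:3](C(F)(F)F)[c:9]2C(F)(F)F)c1.[CH:6]#[CH:4]`, as drawn: C1 carries a phenyl ring with a fluorine meta to the point of attachment, C3 and C9 carry one trifluoromethyl group each, and C2, C4 and C6 carry one hydrogen each. As drawn, from left to right, this step is a retro-Diels-Alder loss of an alkyne from a 7-oxanorbornadiene to a furan.

Note to self on the reactant: it is a bicycle with bridgeheads C1 and C2. Three links run between them: one oxygen atom, the two-carbon unit C6 and C4, and the two-carbon unit C9 and C3. C6 and C9 hang on C1; C4 and C3 hang on C2. The carbons alone make a six-membered ring, and the oxygen bridge divides it into two five-membered rings. C1 has no hydrogen: its four neighbours are the oxygen, the aryl ring, C6 and C9. C2 has the oxygen, its hydrogen, C4 and C3. Both bridgeheads are drawn as stereocentres. The two bonds between the bridgeheads' neighbours are both drawn double: C4-C6 has hydrogens as its sole substituents, and C9-C3 has the two trifluoromethyl groups.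

Two bonds break, C1-C6 and C2-C4, and no bond forms as drawn. C4-C6 rises to a triple bond, and that unit leaves as acetylene with its two hydrogens. C1-C9 and C3-C2 each gain double-bond character, and C9-C3 drops to a single bond in the Kekulé drawing of the product. New in the product is the five-membered furan ring, closed through the former bridging oxygen, with the aryl ring on C1 and no stereocentre left.

Both barriers are electronic energies in the gas phase, counted from the reactant at its lowest located minimum, on geometries from B3LYP-D3(BJ)/def2-SVP. -1.1 kcal/mol: by so much this step's barrier moves from B3LYP-D3(BJ)/def2-SVP, 34.0 kcal/mol, to B3LYP-D3(BJ)/def2-TZVP, 32.9 kcal/mol. Of its class 153 steps are computed alike: for them that move has a median of -1.6 kcal/mol, and eight of ten lie between -2.4 kcal/mol and -1.2 kcal/mol: this step lies over the upper end of that span. A next step of this class computed alike: its barrier at B3LYP-D3(BJ)/def2-SVP plus the class's median, give or take 0.8 kcal/mol, is what to expect at B3LYP-D3(BJ)/def2-TZVP: it held in eight of ten or more of these steps. For this step the sum is 32.4 kcal/mol and the barrier at B3LYP-D3(BJ)/def2-TZVP 32.9 kcal/mol: 0.5 kcal/mol apart, within the allowance.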